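A: Here is the reaction: `C1CNCCC1Oc1ccc(N2C(N(c3c[c:2](c(C#N)nc3)[Cl:4])C(C32CCC3)=O)=S)cn1.C[S-:5]>>C1NCCC(C1)Oc1ccc(N2C3(CCC3)C(=O)N(C2=S)c2c[c:2](c(nc2)C#N)[S:5]C)cn1.[Cl-:4]`. The forecaster thought the ring would be well activated at C2.

B: In kind, the step is an attack of an anionic nucleophile at an aromatic carbon that bears a halogen. What would activate the ring?

A: The forecaster reasoned that the neighbouring cyano group would take up negative charge. It thought the ring nitrogen and the thiohydantoin substituent would add inductive pull. It reasoned that the activation would rest mainly on the cyano group.

B: What barrier would come out of that?

A: The forecaster assumed that the barrier would get no benefit from the attraction between the anion and the ring. The forecaster reasoned that a soft thiolate, which it mistakenly took to be delocalised although the charge sits on sulfur, would pay a real price to attack the ring. It expected the electron-poor ring to lower that cost.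

B: And the look of the transition state?

A: The forecaster reasoned that chloride would leave far more readily than methanethiolate. The forecaster pictured the sulfur as mostly bound to C2 at the saddle. It expected the C2-S5 distance to be somewhat longer than in a normal aryl sulfide.

B: And C2-Cl4 in that picture?

A: The forecaster expected that bond to be clearly stretched but unbroken. It reasoned that C2 would be partly pyramidal there and that chloride departure would be beginning.

B: Now to the calculation. What stands behind it?

A: The origin of energies and coordinates is OrbMol v2, which is a neural network potential. Values are gas-phase electronic energy, measured from the complex of the two partners, save where noted.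

B: How high does the barrier lie?

A: The step has a 20.9 kcal/mol barrier. The blind guess of 14.0 kcal/mol for the barrier was 6.9 kcal/mol too low. The path started from a single starting conformer.

B: And the energy of the whole reaction?

A: The calculation finds a -31.7 kcal/mol reaction energy, from one end of the path to the other, the products staying together as one complex.

B: Now the new bond. What does the saddle point look like there?

A: Charges and Wiberg bond orders were computed with GFN2-xTB. The computed structure has a C2-S5 length of 2.53 Å at the saddle. The guess of 2.20 Å for C2-S5 turned out 0.33 Å too short. The same structure also carries a bond order of 0.30 for C2-S5. The other side shows a C2-S5 length of 1.77 Å at the end of the path.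

B: And the bond to chlorine?

A: The calculation assigns a bond order of 0.95 for C2-Cl4 in the transition state. The same bond shows C2-Cl4 at 1.73 Å at the path's reactant end and C2-Cl4 at 1.75 Å at the saddle. The guess of 2.05 Å for C2-Cl4 was 0.30 Å too long. The potential approximates ωB97M-V in def2-TZVPD. The energy of the saddle point was lowered by three tenths of a kcal/mol, to match DFT on related steps.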